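`C[C@:8]1(c2c(F)c(F)c(F)c(F)c2F)[CH2:4][C:6](=O)[O:2]1>>C[C:8](c1c(F)c(F)c(F)c(F)c1F)=[CH2:4].O=[C:6]=[O:2]`

`CCC[C@@:8]1(C)[CH2:4][C:6](=O)[O:2]1>>CCC[C:8](C)=[CH2:4].O=[C:6]=[O:2]`

Taken from left to right as drawn, each of the two reactions is a loss of carbon dioxide from a beta-lactone ([2+2] cycloreversion to an alkene).

In the pentafluorophenyl member and the propyl member alike, the left-hand side is one molecule with a four-membered ring of C8, C4, C6 and O2, and the right-hand side is two molecules: an alkene and carbon dioxide. In that ring, C4 is a methylene carbon between C8 and C6, C6 is a carbonyl carbon bonded to O2, and O2 is bonded to C8, which also carries a methyl group. Two ring bonds break, C4-C6 and C8-O2, and the ring is gone. C4-C8 rises to a double bond, the double bond of the alkene, with C4 as its methylene end. O2-C6 rises to a double bond, with C6 as the carbon of carbon dioxide and O2 as one of its two oxygens. The one group that is changed is bonded directly to C8. In the pentafluorophenyl member it is a benzene ring with fluorine on five of its carbons, joined to C8 through the sixth. In the propyl member it is an unbranched chain of three carbons, joined to C8 through a terminal carbon. On the left-hand side this group stands on the ring carbon that bears O2, and on the right-hand side on the alkene carbon double-bonded to C4. In both members, then, it stands on an atom whose bonds change.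

For both members the reaction energy is taken between the separate, relaxed molecules of the two sides, right-hand side less left-hand side; the level B3LYP-D3(BJ)/def2-SVP and electronic energy are common to the four reaction energies; reaction energies are ranked with their signs, the more negative being the lower, and not ranked at 1.0 kcal/mol or less apart; the four numbers rest on the structures optimised in the gas phase.

The pentafluorophenyl member's reaction energy in the gas phase amounts to -10.5 kcal/mol, the propyl member's to -6.1 kcal/mol: a difference of 4.4 kcal/mol, and the pentafluorophenyl member lies lower.

In a conductor-like polarizable continuum model of acetonitrile the pentafluorophenyl member shows a reaction energy of -7.0 kcal/mol, the propyl member one of -2.6 kcal/mol; the difference comes to 4.4 kcal/mol, and the lower value belongs to the pentafluorophenyl member.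

The propyl member's reaction energy less the pentafluorophenyl member's equals the energy of an exchange on paper, in which the propyl member's reaction runs forwards and the pentafluorophenyl member's backwards.

The step from the gas phase to the conductor-like model of acetonitrile changes the reaction energy of the pentafluorophenyl member by +3.5 kcal/mol and that of the propyl member by +3.5 kcal/mol: the difference stays at +4.4 kcal/mol, the same to the tenth.

For this class the count runs over 196 pairs, which draw on 106 reactions: the median sizes are 2.7 kcal/mol for the shift of a reaction energy and 0.6 kcal/mol for the change of a difference; in eight pairs out of ten the change stays at 1.0 kcal/mol or less; of 140 pairs with a lower member in the gas phase, that member is still the lower in the conductor-like model of acetonitrile in 120, the other one in none, and the call is too close in 20; this pair is one of the pairs counted for the class.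

For one more pair from the class, no correction is applied: the difference in the gas phase is taken over in the conductor-like model of acetonitrile, and eight times out of ten that misses by 1.0 kcal/mol or less; the lower member stays the lower in 120 of 140 pairs that can be ranked; a difference changes by 0.6 kcal/mol in the median, a reaction energy on its own shifts by 2.7 kcal/mol: at least twice as much; the 1.0 kcal/mol reflects how the differences scatter, not how accurate the continuum model is.

In this pair the difference is the same to the tenth at both settings, within the rule's 1.0 kcal/mol; in the gas phase as in the conductor-like model of acetonitrile, the lower reaction energy belongs to the pentafluorophenyl member.

How often such an estimate holds was counted on some computed cases of the class; for further cases it may hold less often.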